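Start with the bonds, and look at them in this reaction: `COc1cccc([C:6]2=[CH:5][CH:8]=[CH:4][CH2:1][S:7]2)c1>>COc1cccc([C:6](/[CH:5]=[CH:8]\[CH:4]=[CH2:1])=[S:7])c1`. One bond breaks, S7-C1, and none forms. The rest of the ring rearranges its bonding: S7-C6, C8-C5 and C1-C4 each rise to a double bond, while C5-C6 and C4-C8 each drop to a single bond. The step drawn here, read from left to right, is a six-electron ring opening of a 2H-thiopyran, in which the bond from sulfur to the saturated ring carbon breaks, to an open-chain thiocarbonyl compound with a cis middle double bond.

So you have three questions in front of you. How high is the saddle point on this path? How many different numbers can that one saddle point carry? And where does the open chain lie relative to the ring?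

Every energy needs a convention: energies are given in electronic energy at ωB97M-V/def2-TZVP//B3LYP-D3(BJ)/def2-SVP in the gas phase and a barrier is counted from the reactant at its lowest located minimum, unless something else is named. On that footing, the ring opening has a 33.8 kcal/mol barrier in electronic energy above the reactant at its lowest located minimum at ωB97M-V/def2-TZVP//B3LYP-D3(BJ)/def2-SVP in the gas phase.

Is that the barrier? It is one barrier, so let us walk along the kinds of energy. Bring in the zero-point energy and you get a 32.4 kcal/mol barrier in electronic energy with zero-point energy above the reactant at its lowest located minimum at ωB97M-V/def2-TZVP//B3LYP-D3(BJ)/def2-SVP in the gas phase. Enthalpy comes next, with a 32.4 kcal/mol barrier in enthalpy above the reactant at its lowest located minimum at ωB97M-V/def2-TZVP//B3LYP-D3(BJ)/def2-SVP in the gas phase.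

What about free energy? The free energy of activation is the difference in Gibbs free energy between the saddle point and the starting minimum. The harmonic treatment gives a 32.2 kcal/mol barrier in free energy (harmonic, 1 atm) above the reactant at its lowest located minimum at ωB97M-V/def2-TZVP//B3LYP-D3(BJ)/def2-SVP in the gas phase. Switch the standard state and you have a 32.2 kcal/mol barrier in free energy (harmonic, 1 M) above the reactant at its lowest located minimum at ωB97M-V/def2-TZVP//B3LYP-D3(BJ)/def2-SVP in the gas phase. Now treat the low modes differently, and the calculation gives a 32.3 kcal/mol barrier in free energy (low modes after Grimme, 1 atm) above the reactant at its lowest located minimum at ωB97M-V/def2-TZVP//B3LYP-D3(BJ)/def2-SVP in the gas phase. With the standard state switched once again, you arrive at a 32.3 kcal/mol barrier in free energy (low modes after Grimme, 1 M) above the reactant at its lowest located minimum at ωB97M-V/def2-TZVP//B3LYP-D3(BJ)/def2-SVP in the gas phase. And at the level of the geometry? At B3LYP-D3(BJ)/def2-SVP in the gas phase, free energy (low modes after Grimme, 1 M) in place of electronic energy lowers the barrier, counted from the reactant at its lowest located minimum, by 1.5 kcal/mol.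

Now hold the geometries still and swap the method. The barrier in electronic energy above the reactant at its lowest located minimum in the gas phase, always with the saddle point and the minima on both sides as optimised at B3LYP-D3(BJ)/def2-SVP, comes to 26.5 kcal/mol at B3LYP-D3(BJ)/def2-SVP, 25.9 kcal/mol at B3LYP-D3(BJ)/6-31G(d), 31.6 kcal/mol at M06-2X/6-311+G(d,p), 32.0 kcal/mol at PBE0-D3(BJ)/def2-TZVP and 33.8 kcal/mol at ωB97M-V/def2-TZVP. Set each one against the level of the geometry. Keep the functional, swap the basis set, and you find this: from B3LYP-D3(BJ)/def2-SVP to B3LYP-D3(BJ)/6-31G(d)//B3LYP-D3(BJ)/def2-SVP the barrier, counted from the reactant at its lowest located minimum, moves by 0.6 kcal/mol: the two values count as about the same; both barriers are in electronic energy in the gas phase. Now swap the functional as well: from B3LYP-D3(BJ)/def2-SVP to M06-2X/6-311+G(d,p)//B3LYP-D3(BJ)/def2-SVP the barrier, counted from the reactant at its lowest located minimum, rises by 5.1 kcal/mol; both barriers are in electronic energy in the gas phase. The remaining comparison runs like this: from B3LYP-D3(BJ)/def2-SVP to PBE0-D3(BJ)/def2-TZVP//B3LYP-D3(BJ)/def2-SVP the barrier, counted from the reactant at its lowest located minimum, rises by 5.5 kcal/mol; both barriers are in electronic energy in the gas phase.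

What does a continuum solvent do to the saddle point? Take the two models of one solvent in turn. The barrier, counted from the reactant at its lowest located minimum, moves by 0.1 kcal/mol on the way from the gas phase into a conductor-like polarizable continuum model of toluene, at B3LYP-D3(BJ)/def2-SVP, in electronic energy: the two values count as about the same. For the other model, the barrier, counted from the reactant at its lowest located minimum, moves by 0.0 kcal/mol on the way from the gas phase into the SMD (solvation model based on density) continuum model of toluene, at B3LYP-D3(BJ)/def2-SVP, in electronic energy: the two values count as about the same. Turn to the second solvent. The barrier, counted from the reactant at its lowest located minimum, moves by 0.3 kcal/mol on the way from the gas phase into a conductor-like polarizable continuum model of acetonitrile, at B3LYP-D3(BJ)/def2-SVP, in electronic energy: the two values count as about the same. Its other model completes the set: the barrier, counted from the reactant at its lowest located minimum, moves by 0.0 kcal/mol on the way from the gas phase into the SMD (solvation model based on density) continuum model of acetonitrile, at B3LYP-D3(BJ)/def2-SVP, in electronic energy: the two values count as about the same.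

Where does the step lead? The ring opening shows a reaction energy of 20.8 kcal/mol in electronic energy between the minima at the two ends of the path at B3LYP-D3(BJ)/def2-SVP in the gas phase. The step has a reaction energy of 25.8 kcal/mol in electronic energy between the minima at the two ends of the path at ωB97M-V/def2-TZVP//B3LYP-D3(BJ)/def2-SVP in the gas phase.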